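The task is to trace the step `C=C/[CH:8]=[N+:2](/C)[O-:1].COC(=O)C[C:6]#[CH:9]>>C=C[C@@H:8]1[N:2](C)[O:1][C:6](CC(=O)OC)=[CH:9]1` from its reactant end to its product end, and to state where the transition state lies and how high the barrier is.

At the reactant end stand two separate molecules, `C=C/[CH:8]=[N+:2](/C)[O-:1]` and `COC(=O)C[C:6]#[CH:9]`. The step drawn here, read from left to right, is a 1,3-dipolar cycloaddition of a nitrone to an alkyne. In the nitrone, N2 carries a methyl group and the formal positive charge, O1 is bonded to N2 and carries the formal negative charge, and C8 is double-bonded to N2 and bears a vinyl group. In the alkyne, C6 and C9 share a triple bond; C9 is the terminal carbon with its hydrogen, and C6 bears a methylene group joined to the methyl ester.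

The product is `C=C[C@@H:8]1[N:2](C)[O:1][C:6](CC(=O)OC)=[CH:9]1`. Set against the reactants, it shows which bonds must change. Two bonds form: C8-C9 and O1-C6. C8, N2, O1, C6 and C9 now make up a ring of five atoms, with N2 and O1 still bonded to each other and both formal charges gone. C8-N2 drops to a single bond. C9-C6 stands as a triple bond on the reactant side and as a double bond on the product side. C8 is now a ring carbon bearing the vinyl group and a hydrogen, and C6 keeps the methylene group.

For what comes next, energies are given in electronic energy at B3LYP-D3(BJ)/def2-SVP in the gas phase, unless something else is named, and a barrier is counted from the complex of the two partners. Likewise, by bond order is meant the Wiberg bond order in the IAO basis, by charge the IAO charge.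

Where do C8, C9, O1 and C6 stand near the start of the stretch in which the bonds change? The point at 2% of the stretch of the path in which the bonds change has an electronic energy at B3LYP-D3(BJ)/def2-SVP in the gas phase of 8.9 kcal/mol above the complex of the two partners, with 2.64 Å for C8-C9 (bond order 0.05), 2.46 Å for O1-C6 (0.06).

Where does the transition state lie? The transition state lies at 42% of the stretch of the path in which the bonds change. Judged by how far the bond changes have come at the transition state, 34% on average (under 40% early, over 60% late), the transition state is early; the per cent of the stretch says where it lies on the way, which is another measure.

How high is the transition state? The climb comes out as a 20.4 kcal/mol barrier at B3LYP-D3(BJ)/def2-SVP in the gas phase, in electronic energy, above the complex of the two partners. Beside it stands a 21.1 kcal/mol barrier at ωB97M-V/def2-TZVP//B3LYP-D3(BJ)/def2-SVP in the gas phase, in electronic energy, above the complex of the two partners. The path has a single stage.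

And where do C8, C9, O1 and C6 stand near the close of that stretch? The point at 98% of the stretch of the path in which the bonds change has an electronic energy at B3LYP-D3(BJ)/def2-SVP in the gas phase of 24.1 kcal/mol below the complex of the two partners, with 1.58 Å for C8-C9 (bond order 0.94), 1.44 Å for O1-C6 (0.97). From the point at 98% of that stretch the energy has 7.7 kcal/mol yet to fall to the minimum at the product end of the path. The calculation gives a -31.8 kcal/mol reaction energy at B3LYP-D3(BJ)/def2-SVP in the gas phase, in electronic energy, between the minima at the two ends of the path.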